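Start with the groups at the reacting atoms in this step: `[CH2:6]=[S+:4][O-:3].CC(=O)c1ccc([C:7]#[CH:1])cc1>>CC(=O)c1ccc([C:7]2=[CH:1][O:3][S:4][CH2:6]2)cc1`. As drawn, from left to right, this step is a 1,3-dipolar cycloaddition of a sulfine (a thiocarbonyl oxide) to an alkyne.

The sulfine `[CH2:6]=[S+:4][O-:3]` is a chain of three atoms: a methylene end at C6, a sulfur S4 with a formal positive charge in the middle, and an oxygen O3 with a formal negative charge at the other end. C6 bears two hydrogens and carries no other group. Its partner `[CH:1]#[C:7]c1ccc(C(C)=O)cc1` is a terminal alkyne. C1 is the end carbon and bears one hydrogen. C7 bears a benzene ring, and that ring has an acetyl group para to C7.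

The product `CC(=O)c1ccc([C:7]2=[CH:1][O:3][S:4][CH2:6]2)cc1` is one neutral molecule with a five-membered ring made up of C7, C1, O3, S4 and C6. Two bonds are new. C6-C7 forms between the methylene carbon and the alkyne carbon that bears the benzene ring. O3-C1 forms between the oxygen and the end carbon of the alkyne. C6-S4 drops to a single bond, and C7-C1 drops to a double bond. The formal charges on S4 and O3 are gone on the product side. The acetyl-bearing benzene ring now sits on the ring carbon C7, and the hydrogen of C1 sits on the ring carbon bonded to O3.

By reaction energy is meant the difference between the separate, relaxed molecules of the two sides; the comparison is of electronic energies in the gas phase; both levels are run on one set of geometries, from B3LYP-D3(BJ)/def2-SVP. This step's reaction energy reads -66.1 kcal/mol at B3LYP-D3(BJ)/def2-SVP and -51.8 kcal/mol at ωB97M-V/def2-TZVP: a shift of +14.3 kcal/mol. For this class (679 counted steps), the median shift is +11.6 kcal/mol and eight of ten fall between +9.0 kcal/mol and +13.7 kcal/mol; among those counted, this step lies over that span. On a further step of the class, add 11.6 kcal/mol to the value at B3LYP-D3(BJ)/def2-SVP, and the result estimates its reaction energy at ωB97M-V/def2-TZVP; the margin is 2.6 kcal/mol, that span's farthest reach from its median; the margin tells how well the one level can stand in for the other in this class, not how accurate either is. Applied to this step, the rule turns -66.1 kcal/mol into -54.5 kcal/mol (plus 11.6 kcal/mol); the calculation at ωB97M-V/def2-TZVP has -51.8 kcal/mol, a gap of 2.7 kcal/mol, outside the margin.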